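Let us stand at the reactant end of the path and simply look at the molecule, `C=C[CH:3]([O:1][CH:8]=C)[NH2:7]`. You see a carbon, C3, that carries three things: a vinyl group, an amino group through N7, and an oxygen, O1. That oxygen is joined on its other side to C8, a carbon of a second vinyl group, and C8 holds the hydrogen H8. N7 holds the hydrogen H7. Now look at what comes out: `[H]/N=C/C=C`, `C=C=O` and `[H][H]`. Three fragments from one molecule.

Which bonds have to change for that? Read them off the structures. C3-O1 breaks, and this cuts the molecule in two. C8-H8 breaks and N7-H7 breaks, and this sets two hydrogen atoms free. H7-H8 forms, and this gives the hydrogen molecule. In the drawn products C8-O1 rises to a double bond, and C3-N7 rises to a double bond as well. Count the reacting atoms round: C3, O1, C8, H8, H7, N7. That is a ring of six atoms at the transition state.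

So you have questions to carry along the path. Do the four bonds that are made or broken change all at once, or does one of them go ahead of the others? Where on the path does the transition state lie? And how high is the barrier?

Two conventions before any number. On the bonds, the charges are IAO charges and the bond orders are of Wiberg's kind, in the IAO basis. On the energies, energies are given in electronic energy at B3LYP-D3(BJ)/def2-SVP in the gas phase, unless something else is named, and a barrier is counted from the minimum at the reactant end of the path.

Begin where the stretch of bond changes opens, and look at the carbon-oxygen link and at the distance between the two hydrogens: at 1% of the stretch of the path in which the bonds change the electronic energy at B3LYP-D3(BJ)/def2-SVP in the gas phase is 8.1 kcal/mol above the minimum at the reactant end of the path, with H7-H8 at 2.21 Å (bond order 0.00), C8-H8 at 1.10 Å (0.92), C3-O1 at 1.68 Å (0.69), N7-H7 at 1.01 Å (0.91).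

What do you look at next? Keep your eye on the same four bonds, and ask in particular what the two hydrogens are doing, each with its old partner and with one another. Going on toward the top of the path, the calculation shows that at 74% of that stretch the energy is 53.2 kcal/mol, with H7-H8 at 1.07 Å (bond order 0.29), C8-H8 at 1.42 Å (0.49), C3-O1 at 2.62 Å (0.10), N7-H7 at 1.23 Å (0.56).

Compare the two sets of values for yourself, bond by bond. Is there an order among the bonds? As the calculation has it, along the path C3-O1 changes before N7-H7, and along the path H7-H8 lags behind C3-O1. And the two bonds to hydrogen that have to go? Here along the path C8-H8 and N7-H7 change together.

Where is the top, then? In the calculation, the transition state comes at 78% of the stretch of the path in which the bonds change.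

That leaves the height. For this step the calculation gives a 54.6 kcal/mol barrier in electronic energy above the minimum at the reactant end of the path at B3LYP-D3(BJ)/def2-SVP in the gas phase. On the same geometries a second method gives a 63.7 kcal/mol barrier in electronic energy above the minimum at the reactant end of the path at ωB97M-V/def2-TZVP//B3LYP-D3(BJ)/def2-SVP in the gas phase.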